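`C[C@@H:1]1[N:5]=[N:3][CH2:9][CH:7]=[C:2]1Cc1ccccc1>>C/[CH:1]=[C:2](\Cc1ccccc1)[CH:7]=[CH2:9].[N:5]#[N:3]`

`C[C@@H:1]1[N:5]=[N:3][CH2:9][CH:7]=[C:2]1Cl>>C/[CH:1]=[C:2](\Cl)[CH:7]=[CH2:9].[N:5]#[N:3]`

Read from left to right, both reactions drawn here are of one class: each is a retro-Diels-Alder loss of dinitrogen from a 3,6-dihydropyridazine to a diene.

Notes to self, one change between the two structures: C2 carries a benzyl group in the benzyl member and a chlorine atom in the chloro member. Everything else in the drawings is shared. Each reactant is a six-membered ring holding an azo unit. Reading round the ring: C1 is a stereocentre bearing a methyl group and one hydrogen, N5 and N3 are joined by a double bond, C9 is a methylene carbon, C7 bears one hydrogen, and C2 closes the ring back to C1. C7 and C2 are joined by the ring's carbon-carbon double bond. In both members two bonds break, C1-N5 and C9-N3, and no new bond joins atoms that were apart. C1-C2 and C7-C9 each rise to a double bond, C2-C7 drops to a single bond, and N3-N5 rises to a triple bond. The changed group sits on C2, an atom with no bond to nitrogen, right next to C1, which holds one of the two breaking bonds. The products are dinitrogen, from N3 and N5, and an open-chain diene running C9, C7, C2, C1, with the methyl group on C1 and the benzyl group or chlorine atom still on C2.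

The zero of both barriers is the reactant at its lowest located minimum; both kinds of energy rest on the geometries computed at B3LYP-D3(BJ)/def2-SVP, and the harmonic frequencies are computed there too; no lower barrier is named where the two lie within 1.0 kcal/mol; every barrier below is computed at B3LYP-D3(BJ)/def2-SVP in the gas phase; the free energies are for 298.15 K, each molecule taken as an ideal gas at 1 atm.

The barriers in electronic energy are 9.5 kcal/mol for the benzyl member and 8.3 kcal/mol for the chloro member; the gap is 1.2 kcal/mol, and the lower barrier is the chloro member's.

In free energy the barrier is 7.2 kcal/mol for the benzyl member and 6.4 kcal/mol for the chloro member: the two lie 0.8 kcal/mol apart, too close to call.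

With the change of the kind of energy the benzyl member's barrier moves by -2.3 kcal/mol and the chloro member's by -1.9 kcal/mol; the gap, the chloro member's barrier less the benzyl member's, goes from -1.2 kcal/mol to -0.8 kcal/mol: a move of 0.4 kcal/mol.

Among 315 counted pairs that 253 reactions of the class form, the median size of a barrier's move is 1.8 kcal/mol, that of a gap's move 0.4 kcal/mol; 0.7 kcal/mol or less holds for eight of ten gaps; where the gap is called in electronic energy, in 144 pairs, the order holds in free energy in 120, turns in none and is too close to call in 24; this pair is among those counted.

When a further pair of the class is taken up, the gap in free energy is estimated as the gap in electronic energy, plus or minus 0.7 kcal/mol in eight cases of ten; the barriers themselves move at least twice as far: 1.8 kcal/mol in the median against 0.4 kcal/mol; none of these numbers says how accurate the harmonic treatment is.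

Worked on this pair: a move of 0.4 kcal/mol, within the 0.7 kcal/mol that eight of ten keep; the pair's order, called in electronic energy, comes too close to call in free energy.

How often such an estimate holds was counted on some computed cases of the class; for further cases it may hold less often.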